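`FC(F)(F)c1ccc([C:4]#[CH:1])cc1.C[B:3](C)[Cl:6]`

Three bonds are at stake, C4-B3, C1-Cl6 and B3-Cl6, in the reaction `FC(F)(F)c1ccc([C:4]#[CH:1])cc1.C[B:3](C)[Cl:6]>>C[B:3](C)/[C:4](c1ccc(C(F)(F)F)cc1)=[CH:1]\[Cl:6]`. As drawn, from left to right, this step is a haloboration of an alkyne, boron and the halogen adding to one side over four centres. The alkyne `[CH:1]#[C:4]c1ccc(C(F)(F)F)cc1` is a terminal one: C1 carries a hydrogen, and C4 carries a benzene ring that bears a trifluoromethyl group at the para position. The borane `C[B:3](C)[Cl:6]` has three neighbours on boron, namely two methyl groups and Cl6. In the product `C[B:3](C)/[C:4](=[CH:1]\[Cl:6])c1ccc(C(F)(F)F)cc1`, C4-B3 forms, C1-Cl6 forms, and B3-Cl6 breaks. The chlorine Cl6 passes from B3 to C1, the terminal carbon of the alkyne. C4-C1, a triple bond in the alkyne, is a double bond in the product. B3 again has three neighbours: the two methyl carbons and C4, the alkyne carbon that bears the ring. C4 carries boron, the ring and C1, while C1 carries Cl6, its hydrogen and C4. Across the double bond of the product, B3 and Cl6 stand cis to one another, and the hydrogen on C1 stands cis to the ring. The zero of every barrier is the separated molecules; the geometries are those optimised in the gas phase, and a solvent model enters by single-point energies on them; one level serves throughout, B3LYP-D3(BJ)/def2-SVP, and the energies are electronic. For this step the calculation gives a barrier of 19.4 kcal/mol in the gas phase and of 19.0 kcal/mol in a conductor-like polarizable continuum model of acetonitrile, a shift of -0.4 kcal/mol with the change of medium. Looking at all 56 counted steps of this class, a median shift of -3.3 kcal/mol is found, and a span of -5.6 kcal/mol to -1.0 kcal/mol for eight of ten; this step belongs to those counted and lies above that span. With a further step of the class in view, the class's rule gives that step's barrier in the conductor-like model of acetonitrile as the one in the gas phase less 3.3 kcal/mol, plus or minus 2.3 kcal/mol, the farthest that the span runs from its median; what the margin covers is the shift's spread among the counted steps, not a model's error; with 2.3 kcal/mol of margin on 3.3 kcal/mol, eight cases of ten share the sign of the shift, while its size runs from -5.6 kcal/mol to -1.0 kcal/mol. For the step at hand, 19.4 kcal/mol less 3.3 kcal/mol gives 16.1 kcal/mol; the calculation in the conductor-like model of acetonitrile gives 19.0 kcal/mol; the two lie 2.9 kcal/mol apart, outside the margin; the barrier in the gas phase, left as it is, lies 0.4 kcal/mol from the value computed in the conductor-like model of acetonitrile: nearer than the rule's estimate.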